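Bonds to make and break in `C[C:7]1(C)[CH:4]=[CH:2][CH:3]=[C:5](c2ccco2)[S:9]1>>C[C:7](C)=[CH:4]/[CH:2]=[CH:3]\[C:5](c1ccco1)=[S:9]`: S9-C7 breaks; S9-C5 rises to a double bond, C7-C4 rises to a double bond and C2-C3 rises to a double bond; C4-C2 drops to a single bond and C3-C5 drops to a single bond. As drawn, from left to right, this step is a six-electron ring opening of a 2H-thiopyran, in which the bond from sulfur to the saturated ring carbon breaks, to an open-chain thiocarbonyl compound with a cis middle double bond. Each side is one neutral molecule, and the two are isomers. Left side: one six-membered ring, made of a single sulfur and five carbons, with two carbon-carbon double bonds in it, plus a furan ring hanging off it. C7 carries two methyl groups and no hydrogen; its ring neighbours are S9 and C4. C5 carries the furan ring, attached through the furan carbon next to the furan oxygen. C4, C2 and C3 carry one hydrogen each. Right side: an open chain, with the furan as its one remaining ring. One end of the chain is C7 with its two methyl groups; the other end is S9, bonded to C5 alone. C5 has three neighbours: S9, C3 and the furan carbon. Across C2-C3, C4 and C5 stand cis, as drawn.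

Each reaction energy is taken between the reactant and the product, each at its lowest located minimum; the two levels differ in how the energy is computed, not in the structures: the geometries are those of B3LYP-D3(BJ)/def2-SVP; electronic energies in the gas phase are used throughout. For this step the calculation gives a reaction energy of 11.2 kcal/mol at B3LYP-D3(BJ)/def2-SVP and of 18.8 kcal/mol at ωB97M-V/def2-TZVP; that is a shift of +7.6 kcal/mol. Within the class, over 290 counted steps, the median shift is +5.6 kcal/mol and eight of ten fall between +3.8 kcal/mol and +7.0 kcal/mol; this step, one of those counted, lies over that span. For a further step of this class, the class's rule gives that step's reaction energy at ωB97M-V/def2-TZVP as the one at B3LYP-D3(BJ)/def2-SVP plus 5.6 kcal/mol, usually to within 1.8 kcal/mol, that span's farthest reach from its median; the margin tells how well the one level can stand in for the other in this class, not how accurate either is. On this step: 11.2 kcal/mol plus 5.6 kcal/mol gives 16.8 kcal/mol; the calculation at ωB97M-V/def2-TZVP has 18.8 kcal/mol; the difference, 2.0 kcal/mol, is outside the margin.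

How often such an estimate holds was counted on some computed cases of the class; for further cases it may hold less often.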